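Across this step every bond stays in place, and the start and the end are drawn alike; one ring swings against another about a single bond. Two molecules of this sort are on my desk.

The first is compound P, `CC[n:2]1cn[cH:1][c:4]1-[c:7]1[c:5]2[cH:3]c(OC(F)(F)F)ccc2[nH][cH:6]1`, an imidazole with an ethyl group on N2, joined through C4 to C7 of an indole whose benzene ring carries a trifluoromethoxy group. The second is compound Q, `C[CH:12](C)C[n:9]1nc[cH:16][c:13]1-[c:10]1[cH:17]c(-c2cccnc2)n2ncnc([NH2:15])[c:18]21`, a pyrazole with an isobutyl group on N9, joined through C13 to C10 of a pyrrole fused to a triazine, with a pyridine ring on the pyrrole part and an amino group on the triazine part.

The two share a plan at the moving bond: a five-membered ring on one end, and the five-membered part of a fused pair of rings on the other. They part in what lies one step further out. Past the fused carbon, compound P has a benzene ring hydrogen, H3, and compound Q has the amino group. On the ring nitrogen, an ethyl group in the one meets an isobutyl group in the other.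

In each the step is a biaryl-type turn through the plane. Gas phase and electronic energy hold throughout, and the start of the turn is the zero. The neural network potential OrbMol v2 was trained to reproduce ωB97M-V/def2-TZVPD; each barrier comes from one starting conformer only. One saddle point was located for each; other ways were not computed.

Take compound P first, with the drawing open. Of the four atoms beside the axis of compound P, C5 belongs to a fused ring, C6 bears a hydrogen, N2 bears a methylene carbon and C1 bears a hydrogen. Going through the plane brings C5 of compound P past C1 and C6 past N2. H3 sits on the benzene carbon bonded to C5, and H1 sits on C1. The nearest approach on that side of compound P is H3···H1 at 1.95 Å. The twist about C7-C4 of compound P reads 1° at the saddle point, against about 90° at the start and about 50° at the end. The path runs through a saddle point 3.8 kcal/mol above the start for compound P. The second minimum of compound P sits 1.2 kcal/mol above the first.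

Now walk compound Q the same way. Next to the axis of compound Q, N9 bears a methylene carbon, C16 bears a hydrogen, C18 belongs to a fused ring and C17 bears a hydrogen. At the saddle point N9 of compound Q faces C17 and C16 faces C18. H12 sits on the branch carbon of the isobutyl group, and H17 sits on C17. H12···H17 of compound Q at 2.01 Å is the closest contact on its side at the saddle point. H15 belongs to the amino group, whose carbon is bonded to C18, and H16 sits on C16. The nearest approach on that side of compound Q is H16···H15 at 1.77 Å. The twist about C13-C10 of compound Q moves from about 70° through 18° at the saddle point to about 70°. The dihedral angle N9-C13-C10-C18 of compound Q is 157° at the saddle point. At the start the angle N9-C13-C10 of compound Q is 123°, at the saddle point 123°, at the end 122°. C13-C10 of compound Q stays at 1.47 Å throughout. This path carries a 12.3 kcal/mol barrier for compound Q. The two minima of compound Q lie 0.2 kcal/mol apart, too little to call one the lower.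

Set the two side by side. Compound Q has the higher barrier, 8.5 kcal/mol above that of compound P. They differ far from the moving part too, and the numbers hold all of it.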